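`[Cl:5][C:6][Cl:7].CC(C)(c1cccc(F)c1)[C:4]#[CH:3]`

Let us look at what sits on the reacting atoms. C6 carries the two chlorines, Cl5 and Cl7, and nothing else. C3 is the open end of the triple bond and bears one hydrogen. C4 is the inner end, and it bears a carbon with two methyl groups and a fluorinated phenyl ring. Here is the step as we draw it: `[Cl:5][C:6][Cl:7].CC(C)(c1cccc(F)c1)[C:4]#[CH:3]>>CC(C)(c1cccc(F)c1)[C:4]1=[CH:3][C@@:6]1([Cl:5])[Cl:7]`. As drawn, from left to right, this step is an addition of a singlet carbene to an alkyne (a cyclopropene forms). From the drawing we read two new bonds, C6-C3 and C6-C4. The product is a three-membered ring with one double bond and two chlorines on its saturated carbon.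

What might we look for before any number goes up? The forecaster reasoned that the chlorines on C6 would feed lone-pair density into the empty orbital of the carbene. It thought this would make a fairly tame electrophile, with a barrier above that of a bare carbene. The forecaster judged that the alkyl group on C4 would make the alkyne somewhat more nucleophilic. The forecaster expected an easy addition all the same. On the overall energy, the forecaster reasoned that two new carbon-carbon sigma bonds would outweigh the loss of one pi bond. It argued that the carbene would give up its stabilisation on turning tetrahedral. It expected a heavy cost for forcing a double bond into a three-membered ring. It concluded that the step would be clearly downhill, though tempered by these costs.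

Now we need numbers on the board. Energies are given in electronic energy at ωB97M-V/def2-TZVP//B3LYP-D3(BJ)/def2-SVP in the gas phase, unless something else is named, and a barrier is counted from the separated molecules. For the saddle point, the calculation gives a 1.8 kcal/mol barrier in electronic energy above the separated molecules at ωB97M-V/def2-TZVP//B3LYP-D3(BJ)/def2-SVP in the gas phase. The blind forecast of 6.0 kcal/mol for the barrier in electronic energy above the separated molecules at ωB97M-V/def2-TZVP//B3LYP-D3(BJ)/def2-SVP in the gas phase lies 4.2 kcal/mol over the calculated value. Counted from the complex, the same saddle point carries a 7.0 kcal/mol barrier in electronic energy above the complex of the two partners at ωB97M-V/def2-TZVP//B3LYP-D3(BJ)/def2-SVP in the gas phase.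

Now we walk along the board one column at a time. Zero-point energy comes next, with a 2.4 kcal/mol barrier in electronic energy with zero-point energy above the separated molecules at ωB97M-V/def2-TZVP//B3LYP-D3(BJ)/def2-SVP in the gas phase. Beside it we write a 2.2 kcal/mol barrier in enthalpy above the separated molecules at ωB97M-V/def2-TZVP//B3LYP-D3(BJ)/def2-SVP in the gas phase. The free energy is where the column changes character, and we have a 14.3 kcal/mol barrier in free energy (harmonic, 1 atm) above the separated molecules at ωB97M-V/def2-TZVP//B3LYP-D3(BJ)/def2-SVP in the gas phase. Going from electronic energy to free energy (harmonic, 1 atm) at B3LYP-D3(BJ)/def2-SVP in the gas phase raises the barrier, counted from the separated molecules, by 12.5 kcal/mol. Turning to the low modes, we write a 15.2 kcal/mol barrier in free energy (low modes after Grimme, 1 atm) above the separated molecules at ωB97M-V/def2-TZVP//B3LYP-D3(BJ)/def2-SVP in the gas phase.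

One choice remains on the board. The standard state names the reference concentration at which each dissolved species is counted, a fixed molarity in place of a fixed pressure. On that footing we have a 12.4 kcal/mol barrier in free energy (harmonic, 1 M) above the separated molecules at ωB97M-V/def2-TZVP//B3LYP-D3(BJ)/def2-SVP in the gas phase. The low-mode treatment on the same footing shows a 13.3 kcal/mol barrier in free energy (low modes after Grimme, 1 M) above the separated molecules at ωB97M-V/def2-TZVP//B3LYP-D3(BJ)/def2-SVP in the gas phase.

Where does the step lead? We find a reaction energy of -68.3 kcal/mol in electronic energy between the separate, relaxed molecules of the two sides at ωB97M-V/def2-TZVP//B3LYP-D3(BJ)/def2-SVP in the gas phase. The blind forecast of -47.0 kcal/mol for the reaction energy in electronic energy between the separate, relaxed molecules of the two sides at ωB97M-V/def2-TZVP//B3LYP-D3(BJ)/def2-SVP in the gas phase lies 21.3 kcal/mol over the calculated value. We also have a reaction energy of -63.2 kcal/mol in electronic energy between the minima at the two ends of the path at ωB97M-V/def2-TZVP//B3LYP-D3(BJ)/def2-SVP in the gas phase. The board closes with a reaction energy of -67.6 kcal/mol in electronic energy between the minima at the two ends of the path at B3LYP-D3(BJ)/def2-SVP in the gas phase.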